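Question: how high is the barrier for the addition of `C=CC(=C)C` to `O=C1C=CCO1`, and what does that number depend on?

Start from the drawn structures. In the diene `C[C:8]([CH:5]=[CH2:6])=[CH2:9]` a methyl group sits on C8, while C6 and C9 are the methylene ends. In `O=C1OC[CH:2]=[CH:7]1` the double bond C2-C7 lies inside a ring of five atoms; C7 is bonded to the carbonyl carbon and C2 to the ring methylene next to oxygen. C6-C2 forms and C9-C7 forms. C5-C8 rises to a double bond, while C6-C5, C8-C9 and C2-C7 each drop to a single bond. The product is `CC1=CC[C@H]2COC(=O)[C@H]2C1`. At the transition state the reacting atoms form a ring of six atoms, and its shape is endo.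

The forecaster reasoned that the methyl group should make the diene a better donor and that the carbonyl group should pull electron density out of the alkene. It thought that substituents on both alkene carbons would cost some of that advantage again. For the reaction energy the forecaster argued that trading pi bonds for sigma bonds should release much energy. It reasoned that the lost conjugation with the carbonyl group would take some of this back.

Now the convention: barriers are counted from the separated molecules; unless something else is named they are given in electronic energy, in the gas phase, at ωB97M-V/def2-TZVP//B3LYP-D3(BJ)/def2-SVP. For the height of the saddle point, the blind forecast of 19.0 kcal/mol for the barrier in electronic energy above the separated molecules at ωB97M-V/def2-TZVP//B3LYP-D3(BJ)/def2-SVP in the gas phase was 0.8 kcal/mol too low, which counts as a hit. On the energy of the product side, the blind forecast of -36.0 kcal/mol for the reaction energy in electronic energy between the separate, relaxed molecules of the two sides at ωB97M-V/def2-TZVP//B3LYP-D3(BJ)/def2-SVP in the gas phase was 8.3 kcal/mol too high.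

The same geometries can be evaluated at other levels of theory: the barrier in electronic energy above the separated molecules in the gas phase, always with the saddle point and the minima on both sides as optimised at B3LYP-D3(BJ)/def2-SVP, comes to 12.6 kcal/mol at B3LYP-D3(BJ)/def2-SVP, 15.0 kcal/mol at M06-2X/6-31G(d), 16.5 kcal/mol at ωB97X-D/def2-SVP and 19.8 kcal/mol at ωB97M-V/def2-TZVP. Against the level of the geometry itself, going from B3LYP-D3(BJ)/def2-SVP to M06-2X/6-31G(d)//B3LYP-D3(BJ)/def2-SVP, in electronic energy in the gas phase, raises the barrier, counted from the separated molecules, by 2.4 kcal/mol. Likewise, going from B3LYP-D3(BJ)/def2-SVP to ωB97X-D/def2-SVP//B3LYP-D3(BJ)/def2-SVP, in electronic energy in the gas phase, raises the barrier, counted from the separated molecules, by 3.9 kcal/mol.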